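The forecaster could see the drawn structures, the list of bonds that change, and the method to be used. It could see no energy, no distance and no bond order from the calculation. The starting material is `[H]/N=C(C)\C(C)=C(\O)OC`, and it falls apart into `[H]/N=C(/C)OC` and `CC#CO`. With labels on the reacting atoms the step reads `[H]/N=[C:2](C)\[C:7](C)=[C:1](\O)[O:3]C>>[H]/N=[C:2](/C)[O:3]C.C[C:7]#[C:1]O`.

Reading off the drawing, O3 is the oxygen of the methoxy group and sits on C1, which also carries a hydroxyl group. C1 is double-bonded to C7, and C7 is joined to the imine carbon C2. In the step C2-O3 forms. C7-C2 breaks and C1-O3 breaks. C1, C7, C2 and O3 are the reacting atoms, and they make up a ring of four atoms at the transition state.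

The forecaster reasoned that a shift of an alkoxy group across such a four-atom array, tied to a fragmentation, would lack a good orbital route. It therefore expected a very costly step. The forecaster thought that the hydroxyl oxygen on C1 would help push O3 out, and that the nitrogen on C2 would steady the carbon as O3 arrives. Even with that help the forecaster expected the hydroxyalkyne product to be high in energy and the conjugation of the starting material to be given up. On those grounds it reasoned that the transition state should look like the products and lie late. The forecaster pictured C7-C2 as much extended and C1-O3 as largely broken at that point, and it guessed a length for each.

Now to the optimised geometries, starting with the carbon-carbon bond that joins the two fragments. The calculation has C7-C2 measuring 1.49 Å at the reactant end of the path and then C7-C2 measuring 1.75 Å at the transition state. On this bond, the forecast of 2.05 Å for C7-C2 came out 0.30 Å too long. The bond from the methoxy oxygen to its old carbon comes next: the path starts with C1-O3 measuring 1.36 Å at the reactant end of the path, and the saddle point shows C1-O3 measuring 2.04 Å at the transition state. The forecast of 1.85 Å for C1-O3 came out 0.19 Å too short. The new bond appears in the same structure as C2-O3 measuring 1.60 Å.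

How far has each bond come by then? A word on terms: by bond order is meant the Wiberg bond order in the IAO basis, by charge the IAO charge, at B3LYP-D3(BJ)/def2-SVP. Counted that way, C1-O3 has covered 76% of the way to its product bond order at the transition state, while C7-C2 has covered 43% of the way to its product bond order. For the new bond, C2-O3 has covered 65% of the way to its product bond order. Over the set, on average the three forming and breaking bonds stand at 62% of their change in bond order. As for where the saddle point lies on the path, the blind forecast that the transition state would be late holds: the transition state is late.

That leaves the height of the climb. For the energies, the level is ωB97M-V/def2-TZVP//B3LYP-D3(BJ)/def2-SVP in the gas phase and the energies are given in electronic energy, unless something else is named; a barrier is counted from the minimum at the reactant end of the path. The computed profile has a barrier of 94.6 kcal/mol in electronic energy above the minimum at the reactant end of the path at ωB97M-V/def2-TZVP//B3LYP-D3(BJ)/def2-SVP in the gas phase. Against that figure, the blind forecast of 62.0 kcal/mol for the barrier in electronic energy above the minimum at the reactant end of the path at ωB97M-V/def2-TZVP//B3LYP-D3(BJ)/def2-SVP in the gas phase came out 32.6 kcal/mol too low.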